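The question is which bonds change in the step `C=[C:1]=[C:4]([CH:5]=C)[NH2:2]>>C=[C:1]([C-:4]=[NH2+:2])[CH:5]=C`, and how large its barrier is. In the reactant `C=[C:1]=[C:4]([NH2:2])[CH:5]=C`, C4 carries an amino group through N2 and a vinyl group through C5, and it is double-bonded to C1. C1 is the central carbon of an allene: it has two double bonds, one to C4 and one to a methylene end, and it bears no hydrogen. C5 bears one hydrogen and is double-bonded to another methylene end. N2 bears two hydrogens, and every atom is formally uncharged. Steps of two public data sets, computed anew, with the same pattern of forming, breaking and order-changing bonds between the same elements make up its class. The four labelled atoms are three carbons and one nitrogen. The step forms C1-C5 and breaks C4-C5: the vinyl group leaves C4 and ends up on C1, with its own carbon-carbon double bond untouched. C4-C1 drops to a single bond, and C4-N2 rises to a double bond. No hydrogen moves between atoms in the step. At the saddle point, three of the four labelled atoms, C1, C4 and C5, form a ring, and C4-N2 lies outside it. The product `C=[CH:5][C:1](=C)[C-:4]=[NH2+:2]` has C1-C5 as its new bond, and C1 now bears the methylene end, the vinyl group and C4. The two methylene ends, C1 and C5 make up a four-carbon chain of two double bonds joined by a single bond. C4 now bears only C1 and N2, and it carries a formal negative charge; N2, with its two hydrogens, carries a formal positive charge. The molecule as a whole stays neutral. Geometries from B3LYP-D3(BJ)/def2-SVP; on them electronic energies in the gas phase, barriers from the minimum at the reactant end of the path. 51.8 kcal/mol at M06-2X/def2-TZVP, 53.7 kcal/mol at ωB97M-V/def2-TZVP: this step's barrier moves by +1.9 kcal/mol between the two. That move has a median of -0.3 kcal/mol in its class (116 steps computed alike) and runs from -1.1 kcal/mol to +0.6 kcal/mol in eight of ten: this step lies over the upper end of that span. A small median move, -0.3 kcal/mol: what counts on a next step of this class computed alike is the allowance, 0.9 kcal/mol around the barrier at M06-2X/def2-TZVP with the median added: it held in eight of ten or more of these steps. On this step itself 51.8 kcal/mol with the median added gives 51.5 kcal/mol, 2.2 kcal/mol from the 53.7 kcal/mol at ωB97M-V/def2-TZVP: outside that allowance; without the median added the miss is 1.9 kcal/mol; this step is itself among the 116 steps counted.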